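Question: for the step `COC(=O)[c:6]1c(=O)o[cH:4][cH:7][cH:1]1.C[CH:9]=[CH2:5]>>COC(=O)[C@@:6]12C(=O)O[C@@H:4]([CH:7]=[CH:1]1)[C@H:9](C)[CH2:5]2`, which bonds change, and what margin belongs to a further step of its class?

As drawn, from left to right, this step is a Diels-Alder reaction of a 2-pyrone with an alkene.

On the pyrone `COC(=O)[c:6]1[cH:1][cH:7][cH:4]oc1=O`, C6 carries the methyl ester group and stands next to the lactone carbonyl carbon and to C1. C4 carries one hydrogen and is bonded to the ring oxygen and to C7. The pyrone ring has six members. On the alkene `[CH2:5]=[CH:9]C`, which is propene, C9 carries the methyl group and one hydrogen, and C5 is the methylene end. Two bonds form, C6-C5 and C4-C9, and no bond is lost. C6-C1 drops to a single bond, C7-C4 drops to a single bond, and C5-C9 drops to a single bond, while C1-C7 rises to a double bond. The product `COC(=O)[C@:6]12[CH:1]=[CH:7][C@H:4](OC1=O)[C@H:9](C)[CH2:5]2` is a bicyclic lactone with C6 and C4 as its bridgeheads. Three bridges of two atoms each join them: C1 and C7, C5 and C9, and the carbonyl carbon with the ring oxygen. C6 now has four carbon neighbours: the ester carbon, the lactone carbonyl carbon, C1 and C5.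

The energies are electronic, in the gas phase; both levels are run on one set of geometries, from B3LYP-D3(BJ)/def2-SVP; each reaction energy is taken between the separate, relaxed molecules of the two sides. The reaction energy of this step is -26.5 kcal/mol at B3LYP-D3(BJ)/def2-SVP, -19.8 kcal/mol at B3LYP-D3(BJ)/def2-TZVP: a shift of +6.7 kcal/mol. Within the class, over 317 counted steps, the shift has a median of +7.0 kcal/mol, eight of ten from +6.2 kcal/mol to +8.4 kcal/mol; among those counted, this step lies inside that span. On a further step of the class, the estimate of the reaction energy at B3LYP-D3(BJ)/def2-TZVP is the value at B3LYP-D3(BJ)/def2-SVP plus 7.0 kcal/mol, usually to within 1.4 kcal/mol (how far the span above reaches from its median); such a margin covers the move from one level to the other and says nothing of the error left at the second. On this step: -26.5 kcal/mol plus 7.0 kcal/mol gives -19.5 kcal/mol, against -19.8 kcal/mol at B3LYP-D3(BJ)/def2-TZVP; the difference, 0.3 kcal/mol, is inside the margin.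

How often such an estimate holds was counted on some computed cases of the class; for further cases it may hold less often.

With the geometries unchanged, a better level, ωB97M-V/def2-TZVP, gives this step a reaction energy of -32.0 kcal/mol.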